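`N[CH:6]=[CH2:7].C[CH:1](C)[CH:3]=[O:2]`

Let us draw the ring in which the bonds change: C1, H1, C7, C6, O2, C3, six atoms at the saddle point. The aldehyde `C[CH:1](C)[CH:3]=[O:2]` brings four of them, namely the oxygen O2, the carbonyl carbon C3, the carbon C1 with its two methyl groups, and the hydrogen H1 on C1. The enamine `N[CH:6]=[CH2:7]` brings the methylene end C7 and the carbon C6, which bears the amino group. Now we go round the ring. C1-H1 breaks and C7-H1 forms, so the hydrogen passes from one molecule to the other. C6-O2 forms and ties the two molecules into the one product `C[C:1](C)=[CH:3][O:2][CH:6](N)[CH3:7]`. In the drawing C1-C3 rises to a double bond, C3-O2 drops to a single bond, and C6-C7 drops to a single bond as well.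

The saddle point and the minima on both sides of it are optimised at B3LYP-D3(BJ)/def2-SVP, and the two remaining levels are single points on those structures. How high is the barrier at the geometry's own level? What does each of the two single-point levels give for it, and by how much does each differ from the first?

A word on conventions as we write numbers on the board: energies are given in electronic energy at B3LYP-D3(BJ)/def2-SVP in the gas phase, unless something else is named, and a barrier is counted from the separated molecules. For the geometry's own level we write down a 20.7 kcal/mol barrier in electronic energy above the separated molecules at B3LYP-D3(BJ)/def2-SVP in the gas phase. Next on the board is a 29.5 kcal/mol barrier in electronic energy above the separated molecules at M06-2X/def2-TZVP//B3LYP-D3(BJ)/def2-SVP in the gas phase. The third entry is a 30.2 kcal/mol barrier in electronic energy above the separated molecules at ωB97M-V/def2-TZVP//B3LYP-D3(BJ)/def2-SVP in the gas phase.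

Now the differences, in the same order of levels. Set against B3LYP-D3(BJ)/def2-SVP, M06-2X/def2-TZVP//B3LYP-D3(BJ)/def2-SVP raises the barrier, counted from the separated molecules, by 8.8 kcal/mol, both in electronic energy in the gas phase. Set against B3LYP-D3(BJ)/def2-SVP, ωB97M-V/def2-TZVP//B3LYP-D3(BJ)/def2-SVP raises the barrier, counted from the separated molecules, by 9.6 kcal/mol, both in electronic energy in the gas phase.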